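A: The forecaster looked at this reaction: `C(C(=C)[C@@H]1CC2[C@@H](OC(C=2C)=O)C[C@@]1(C)[CH:2]=[CH2:1])O[C@H]1[C@H](O)[C@H]([C@@H]([C@@H](CO)O1)O)O.C1CCCC([C:5]#[N+:3][O-:4])C1>>[C@H:2]1([CH2:1][C:5](=[N:3][O:4]1)C1CCCCC1)[C@@]1(C[C@@H]2OC(=O)C(C)=C2C[C@H]1C(=C)CO[C@H]1[C@@H]([C@H]([C@H](O)[C@H](O1)CO)O)O)C`. It thought that both new bonds would form in one step, with no intermediate.

B: What are we looking at, as drawn?

A: As drawn, the step is a cycloaddition of a nitrile oxide to a terminal alkene.

B: Which atoms are involved?

A: C1 is the terminal methylene end of the vinyl group. C2 is the inner vinyl carbon, bonded to a ring carbon that carries a methyl group. C5 is the nitrile oxide carbon, which bears the cyclohexyl ring, and O4 is the oxygen of that unit. Two bonds form, C1-C5 and C2-O4.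

B: How did the forecaster reason toward a barrier?

A: The forecaster reasoned that the alkene would count as unactivated, since it lacked conjugation with the ester group and with the exocyclic methylene group. It argued that neither frontier orbital would be strongly tuned. The barrier should resemble that of a simple alkyl-substituted alkene with an alkyl nitrile oxide. Bending the linear dipole was thought to cost energy.

B: Would the quaternary carbon beside C2 matter?

A: It should add some cost as the oxygen approaches. The forecaster thought the oxygen small enough to attack at a long distance.

B: Was anything expected to work the other way?

A: The forecaster expected attractive contacts between the cyclohexyl ring and the polycyclic or sugar portions. The hydroxyl groups could add further attraction. Such contacts should lower the barrier somewhat.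

B: And the two new bonds at the saddle point?

A: The forecaster reasoned that the carbon-carbon bond at the terminal carbon would be the shorter of the two. It also expected the quaternary carbon beside C2 to stretch C2-O4.

B: Where do the numbers come from?

A: Both energies and geometries were obtained with OrbMol v2 (a neural network potential). The potential was trained to match ωB97M-V with def2-TZVPD. Energies and geometries both include a correction from a small network taught on like steps at the potential's target DFT level. Counting starts at the separate molecules, with gas-phase electronic energy.

B: How high is the barrier?

A: The computation gives a 10.9 kcal/mol barrier. The blind forecast of 12.0 kcal/mol for the barrier lies 1.1 kcal/mol over the calculated value. The path began from one starting conformer.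

B: And the energy of the whole step?

A: The step comes with a -52.1 kcal/mol reaction energy between the separated, relaxed molecules of the two sides.

B: What do the bonds look like at the saddle point?

A: Bond orders (Wiberg) and charges come from GFN2-xTB. The two new bonds show a C1-C5 bond order of 0.27 in the transition structure and a C2-O4 bond order of 0.18.

B: And the bonds of the vinyl group and the nitrile oxide?

A: Here the saddle point has a C1-C2 bond order of 1.69, a C5-N3 bond order of 2.11 and an N3-O4 bond order of 1.34.

B: How long is the new carbon-carbon bond?

A: The calculation finds a C1-C5 distance of 1.50 Å in the path's last minimum and C1-C5 measuring 2.17 Å in the transition structure. The forecast of 2.25 Å for C1-C5 is 0.08 Å longer than the calculated value.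

B: And the carbon-oxygen bond?

A: The computed geometries give a C2-O4 separation of 1.44 Å at the end of the path and C2-O4 measuring 2.33 Å in the transition state. The forecast of 2.40 Å for C2-O4 is 0.07 Å longer than the calculated value. The drawing leaves out a hydrogen bond from a hydroxyl hydrogen of the substrate to O4, present at the start and at the saddle point.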